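To see which bonds have to be made and broken, we put the step on the board: `O=[N+]([O-])c1cccc([N:8]=[N+:3]=[N-:5])c1.O=C1OC(=O)[CH:4]=[CH:1]1>>O=C1OC(=O)[C@H:4]2[N:5]=[N:3][N:8](c3cccc([N+](=O)[O-])c3)[C@@H:1]12`. N8-C1 and N5-C4 are the two bonds that form, and we draw no bond as breaking outright. C1-C4 drops to a single bond. N8-N3 drops to a single bond. Let us read the partners atom by atom. N8 carries the benzene ring, with the nitro group meta to it, N5 is the terminal nitrogen of the azide, and N3 stands between them. C1 and C4 are the two alkene carbons of the anhydride ring, each joined to a carbonyl carbon. In the product, N8, N3, N5, C4 and C1 make up a new five-membered ring, fused to the anhydride ring. The step drawn here, read from left to right, is a 1,3-dipolar cycloaddition of an azide to an alkene.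

We have the saddle point and the minima on both sides optimised at B3LYP-D3(BJ)/def2-SVP. At that saddle point the reacting atoms form a ring of five atoms. Each other level we use is a single point on those geometries. So what becomes of the barrier once we leave the geometry's own level? What does each of the two other levels do to it, and how high is the barrier at each of the three?

Before any number, one convention: unless something else is named, an energy here is an electronic energy at B3LYP-D3(BJ)/def2-SVP in the gas phase and a barrier is counted from the separated molecules. We take the two other levels in turn, shifts ahead of barriers. The calculation has it that from B3LYP-D3(BJ)/def2-SVP to ωB97M-V/def2-TZVP//B3LYP-D3(BJ)/def2-SVP the barrier, counted from the separated molecules, rises by 5.9 kcal/mol; both barriers are in electronic energy in the gas phase. The second shift goes on the board beneath it: from B3LYP-D3(BJ)/def2-SVP to ωB97X-D/def2-TZVP//B3LYP-D3(BJ)/def2-SVP the barrier, counted from the separated molecules, rises by 8.7 kcal/mol; both barriers are in electronic energy in the gas phase.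

With both shifts written up, we turn to the barriers themselves, level by level. In the calculation, the barrier in electronic energy above the separated molecules in the gas phase, always with the saddle point and the minima on both sides as optimised at B3LYP-D3(BJ)/def2-SVP, comes to 10.9 kcal/mol at B3LYP-D3(BJ)/def2-SVP, 16.8 kcal/mol at ωB97M-V/def2-TZVP and 19.6 kcal/mol at ωB97X-D/def2-TZVP.

Now the reaction energies, with the same three levels in the same order. For the step as drawn, the calculation puts down a -22.2 kcal/mol reaction energy between the separate, relaxed molecules of the two sides, in electronic energy at B3LYP-D3(BJ)/def2-SVP in the gas phase. Beside it on the board we write a -24.0 kcal/mol reaction energy between the separate, relaxed molecules of the two sides, in electronic energy at ωB97M-V/def2-TZVP//B3LYP-D3(BJ)/def2-SVP in the gas phase. The third entry is a -21.3 kcal/mol reaction energy between the separate, relaxed molecules of the two sides, in electronic energy at ωB97X-D/def2-TZVP//B3LYP-D3(BJ)/def2-SVP in the gas phase.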